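`C[Si](C)(C)/[C:8](=[CH:6]/[CH:3]=[CH2:4])[CH:7]=[CH2:1]`

A trimethylsilyl group sits on C8, one of the two central carbons of the conjugated chain, in the reaction `C[Si](C)(C)/[C:8](=[CH:6]/[CH:3]=[CH2:4])[CH:7]=[CH2:1]>>C[Si](C)(C)[C:8]1=[CH:7][CH2:1][CH2:4][CH:3]=[CH:6]1`. As drawn, from left to right, this step is a 6 pi electrocyclic ring closure. The reactant `[CH2:4]=[CH:3]/[CH:6]=[C:8](\[CH:7]=[CH2:1])[Si](C)(C)C` is an open chain of six carbons, running C1, C7, C8, C6, C3, C4. It carries three double bonds, C7-C1, C6-C8 and C4-C3, and these are linked by the single bonds C8-C7 and C3-C6. Both ends of the chain are methylene groups: C1 and C4 each bear two hydrogens and no other substituent. C7, C6 and C3 each bear one hydrogen. C8 bears no hydrogen; its substituent is the silicon atom, which carries three methyl groups. The silyl group therefore stands on neither of the two carbons that become joined, and C7 and C6 are its neighbouring carbons along the chain. The double bond C6-C8 is drawn with C3 and C7 cis to each other and with the silicon trans to C3. The new bond C4-C1 joins the two methylene ends. C7-C1 drops to a single bond. C4-C3 drops to a single bond. C6-C8 drops to a single bond. C3-C6 rises to a double bond. C8-C7 rises to a double bond. The product `C[Si](C)(C)[C:8]1=[CH:7][CH2:1][CH2:4][CH:3]=[CH:6]1` has a six-membered ring in which C1 and C4 are adjacent methylene groups, and C8 bears the silyl group on a ring double bond. Counted from the reactant at its lowest located minimum: electronic energies, gas phase, geometries from B3LYP-D3(BJ)/def2-SVP throughout. The barrier of this step: 25.7 kcal/mol at B3LYP-D3(BJ)/def2-SVP; 26.6 kcal/mol at B3LYP-D3(BJ)/def2-TZVP; the move, +0.9 kcal/mol. In its class, 171 steps computed alike, the same change comes to +0.6 kcal/mol in the median and to between +0.1 kcal/mol and +1.0 kcal/mol in eight of ten: this step lies inside that span. In eight of ten or more of these steps the class's median, added to the barrier at B3LYP-D3(BJ)/def2-SVP, gave the barrier at B3LYP-D3(BJ)/def2-TZVP to within 0.5 kcal/mol: on a next step of the class computed alike allow for that much. For this step too the sum came within the allowance: 26.3 kcal/mol, 0.3 kcal/mol from its barrier at B3LYP-D3(BJ)/def2-TZVP.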